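Which bonds change in this step, and what sits at each reacting atom?

Take the groups as drawn in `C[C@H:2]1[CH:9]=[C:1](c2ccc(C(F)(F)F)cc2)[CH2:3][C:7](=O)[O:6]1>>C/[CH:2]=[CH:9]/[C:1](c1ccc(C(F)(F)F)cc1)=[CH2:3].O=[C:7]=[O:6]`: C2 carries a methyl group and one hydrogen, C1 carries a phenyl ring with a trifluoromethyl group para to its point of attachment, and C7 carries a carbonyl oxygen.

The step drawn here, read from left to right, is a retro-hetero-Diels-Alder loss of carbon dioxide from a 3,6-dihydro-2-pyranone to a diene.

The reactant `C[C@H:2]1[CH:9]=[C:1](c2ccc(C(F)(F)F)cc2)[CH2:3][C:7](=O)[O:6]1` holds a six-membered ring of five carbons and one oxygen. Walk round it from the oxygen: O6 is bonded to C2, C2 to C9, C9 to C1 through the ring's double bond, C1 to C3, C3 to C7, and C7 to O6. C9 bears one hydrogen, and C3 is a methylene group with two hydrogens. C7, its carbonyl oxygen and O6 make up the ester group of the ring, and C2 is the stereocentre of the reactant.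

Two bonds break: C3-C7 and C2-O6. These are the two ring bonds that hold the ester group's C7 and O6 to the rest of the ring, and their loss opens the ring and frees carbon dioxide, `O=[C:7]=[O:6]`. In that small molecule O6-C7 rises to a double bond, and C7 keeps its double bond to the carbonyl oxygen.

The four remaining reacting carbons make up the open-chain diene `[CH2:3]=[C:1](/[CH:9]=[CH:2]/C)c1ccc(C(F)(F)F)cc1`. C3-C1 rises to a double bond, C9-C2 rises to a double bond, and C1-C9 drops to a single bond between them. In the diene C3 is a terminal methylene group, and C2 is a doubly bonded carbon bearing the methyl group and one hydrogen.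

In this class one molecule passes through the saddle point; level, geometries and harmonic frequencies: B3LYP-D3(BJ)/def2-SVP, gas phase; both barriers count from the reactant at its lowest located minimum.

Added here is the change in zero-point energy, the energy that a molecule's vibrations keep even at absolute zero.

A correction of -2.4 kcal/mol leads from 32.7 kcal/mol in electronic energy to 30.3 kcal/mol with zero-point energy.

Over 491 counted reactions of the class: a median of -2.5 kcal/mol, -2.8 kcal/mol to -2.1 kcal/mol for four in five.

A margin of 0.4 kcal/mol around the electronic barrier less 2.5 kcal/mol took in at least four in five of these reactions: keep it for a further reaction.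

Here: 32.7 kcal/mol less 2.5 kcal/mol leaves 30.2 kcal/mol, against 30.3 kcal/mol computed: 0.1 kcal/mol apart, inside the margin.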